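`CC(C)(C)[S@@:7](=[O:8])[S:9][CH2:5]c1ccccc1F`

S7 bears a carbon with three methyl groups and C5 bears a benzene ring whose fluorine stands on the position next to the point of attachment, in the reaction as drawn: `CC(C)(C)[S@@:7](=[O:8])[S:9][CH2:5]c1ccccc1F>>CC(C)(C)[S:7][OH:8].Fc1ccccc1[CH:5]=[S:9]`. The step drawn here, read from left to right, is a syn elimination of a thiosulfinate over five centres, giving a thiocarbonyl compound and a sulfenic acid. The reactant is one neutral molecule in which a chain of atoms runs from O8 through S7 and S9 to C5. S7 has three partners: O8 by a double bond, S9 by a single bond, and the carbon of the alkyl group. S9 has two partners, S7 and C5, and bears no further group. C5 is a methylene carbon, with H5 and one unnamed hydrogen beside S9 and the benzene ring. The drawing marks a defined configuration at S7. Two molecules stand on the product side. In the sulfenic acid, S7 has two partners, the alkyl carbon and O8, and O8 bears the former H5; the drawing has no configuration mark at S7 here. In the thiocarbonyl compound, C5 has one hydrogen, the benzene ring and S9, and S9 is a terminal atom with C5 as its one partner. H5 passes from C5 to O8: C5-H5 breaks and H5-O8 forms. S7-S9 breaks, and this parts the reactant into the two products. S7-O8 drops to a single bond, and C5-S9 rises to a double bond. At the saddle point the reacting atoms H5, C5, S9, S7 and O8 form a ring of five atoms. Every barrier is taken from the reactant at its lowest located minimum; one level serves throughout, B3LYP-D3(BJ)/def2-SVP, and the energies are electronic; a solvent model enters by single points alone, on the geometries optimised in the gas phase. This step has a barrier of 15.1 kcal/mol in the gas phase and one of 15.7 kcal/mol in a conductor-like polarizable continuum model of acetonitrile, a shift of +0.6 kcal/mol with the change of medium. In the class as counted, 96 steps, the barrier shifts by a median of +0.9 kcal/mol, in eight of ten steps by +0.1 kcal/mol to +1.5 kcal/mol; this step is one of the counted; it lies within that span. Where a further step of this class comes in, the barrier in the gas phase plus 0.9 kcal/mol serves as the estimate of the one in the conductor-like model of acetonitrile; that estimate has a margin of 0.8 kcal/mol, the farthest that the span runs from its median; such a margin leaves the continuum model's own error aside; with 0.8 kcal/mol of margin on 0.9 kcal/mol, eight cases of ten share the sign of the shift, while its size runs from +0.1 kcal/mol to +1.5 kcal/mol: which way is settled, how far is not. For the step at hand, 15.1 kcal/mol plus 0.9 kcal/mol gives 16.0 kcal/mol; the calculation in the conductor-like model of acetonitrile gives 15.7 kcal/mol, so that 0.3 kcal/mol lies between the two, inside the margin; had nothing been added, 0.6 kcal/mol would lie between the two. A basis as small as def2-SVP describes oxidised sulfur poorly. On the same geometries the more reliable ωB97M-V/def2-TZVP gives this step a gas-phase barrier of 24.8 kcal/mol.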